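`[CH:3]#[N+:7][CH2-:8].CO/[CH:4]=[CH:1]/C=O>>CO[C@H:4]1[CH:3]=[N:7][CH2:8][C@@H:1]1C=O`
`[CH:3]#[N+:7][CH2-:8].CC/[CH:4]=[CH:1]/C=O>>CC[C@@H:4]1[CH:3]=[N:7][CH2:8][C@H:1]1C=O`

As drawn, from left to right, either reaction is a 1,3-dipolar cycloaddition of a nitrile ylide to an alkene.

One change separates the two: the group on C4 is a methoxy group in the methoxy member and an ethyl group in the ethyl member. Worth remembering where it sits: directly on an atom that gains a bond. The nitrile ylide is the same in both: a terminal carbon C3 with one hydrogen, a formally positive N7, and a methylene end C8 with the formal negative charge. The other molecule is an unsaturated aldehyde in both members, with a trans double bond between C4 and C1 and the aldehyde group on C1. C3-C4 forms, C8-C1 forms, C3-N7 drops from a triple to a double bond, and C4-C1 drops to a single bond. Nothing breaks as drawn. Each product is a five-membered ring with one nitrogen and a carbon-nitrogen double bond, carrying the aldehyde group and, on the neighbouring ring carbon, the methoxy group or the ethyl group.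

The zero of both barriers is the separated molecules; electronic energy and the gas phase apply to every barrier here; which barrier is the lower is said only for gaps over 1.0 kcal/mol; the energies at both levels rest on the geometries optimised at B3LYP-D3(BJ)/def2-SVP.

The barriers at M06-2X/def2-TZVP are 7.6 kcal/mol for the methoxy member and 3.4 kcal/mol for the ethyl member; the gap is 4.2 kcal/mol, and the lower barrier is the ethyl member's.

At ωB97M-V/def2-TZVP the calculation gives 7.6 kcal/mol for the methoxy member and 3.3 kcal/mol for the ethyl member: the two lie 4.3 kcal/mol apart, and the ethyl member has the lower barrier.

Going from M06-2X/def2-TZVP to ωB97M-V/def2-TZVP, the barrier of the methoxy member moves by 0.0 kcal/mol, that of the ethyl member by -0.1 kcal/mol; the ethyl member's barrier less the methoxy member's makes a gap of -4.2 kcal/mol before the change and of -4.3 kcal/mol after, a move of 0.1 kcal/mol.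

Over 72 counted pairs, made of 93 reactions of this class, 0.3 kcal/mol is the median size of a barrier's move and 0.2 kcal/mol that of a gap's; eight of ten gaps move by 0.4 kcal/mol or less; of the 62 pairs whose gap is called at M06-2X/def2-TZVP, the order at ωB97M-V/def2-TZVP is the same in 59, the reverse in none and too close to call in 3; this pair is among those counted.

As for a further pair of this class, the gap at ωB97M-V/def2-TZVP is usually found within 0.4 kcal/mol of the gap at M06-2X/def2-TZVP; a barrier by itself moves by 0.3 kcal/mol in the median, more than a gap (0.2 kcal/mol) but less than twice as far; what is counted is what the change of level does to a pair's gap, not the error of either level.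

Worked on this pair: a move of 0.1 kcal/mol, within the allowance of 0.4 kcal/mol; the pair's order holds: the ethyl member has the lower barrier at M06-2X/def2-TZVP and at ωB97M-V/def2-TZVP.

How often such an estimate holds was counted on some computed cases of the class; for further cases it may hold less often.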